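`C=CC[N+:7](=[CH2:2])[O-:9].CC(C)O[CH:8]=[CH2:6]`

Two bonds have to be made, C2-C8 and O9-C6. Take nothing on trust and start from the drawing: `C=CC[N+:7](=[CH2:2])[O-:9].CC(C)O[CH:8]=[CH2:6]>>C=CC[N:7]1[CH2:2][C@H:8](OC(C)C)[CH2:6][O:9]1`. The step drawn here, read from left to right, is a 1,3-dipolar cycloaddition of a nitrone to an alkene.

Go through it atom by atom. On the left, C2 is a methylene carbon joined to N7 by a double bond, and N7 also holds O9 and the allyl group. C8 carries the isopropoxy group through its oxygen and is joined by a double bond to C6, a methylene end. On the right, N7, C2, C8, C6 and O9 stand in a ring of five atoms, with the isopropoxy group still on C8 and the allyl group still on N7. The drawing pairs C2 with C8 and O9 with C6, so C8 ends up next to C2 in the ring and C6 next to O9. C2-N7 drops to a single bond. C8-C6 drops to a single bond. N7-O9 is a single line on both sides; on the left N7 bears a formal plus charge and O9 a formal minus charge, and on the right both are neutral. The reacting atoms form a ring of five atoms at the transition state, and that transition state is endo, with isopropoxy as the reference group.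

Before any value is trusted, its terms need stating. Unless something else is named, barriers are counted from the complex of the two partners and given in electronic energy, in the gas phase, at B3LYP-D3(BJ)/def2-SVP. Bond orders are Wiberg bond orders in the IAO basis and charges are IAO charges.

Where on the path does the transition state lie? The transition state is reached at 50% of the stretch of the path in which the bonds change. And how far have the bond changes come there? Judged by how far the bond changes have come at the transition state, 41% on average (under 40% early, over 60% late), the transition state is central; the per cent of the stretch says where it lies on the way, which is another measure. What do C2-C8 and O9-C6 look like at that point? 50% into the stretch of the path in which the bonds change, the electronic energy at B3LYP-D3(BJ)/def2-SVP in the gas phase stands at 19.9 kcal/mol above the complex of the two partners; C2-C8 is 2.13 Å long (bond order 0.41), O9-C6 is 2.11 Å long (0.37).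

How high is the climb, and what does a second method make of it? The climb comes out as a 19.9 kcal/mol barrier above the complex of the two partners, in electronic energy at B3LYP-D3(BJ)/def2-SVP in the gas phase. Right beside it stands a 23.1 kcal/mol barrier above the complex of the two partners, in electronic energy at ωB97M-V/def2-TZVP//B3LYP-D3(BJ)/def2-SVP in the gas phase. The path runs in one stage.

Now C2-C8 and O9-C6 once more: how long are they further along, and what are their bond orders? 96% into the stretch of the path in which the bonds change, the electronic energy at B3LYP-D3(BJ)/def2-SVP in the gas phase stands at 11.0 kcal/mol below the complex of the two partners; C2-C8 is 1.62 Å long (bond order 0.92), O9-C6 is 1.63 Å long (0.86). The point at 96% of that stretch is not the path's end: its energy stands 8.8 kcal/mol above the minimum at the product end of the path. The calculation gives a reaction energy that comes to -19.8 kcal/mol between the minima at the two ends of the path, in electronic energy at B3LYP-D3(BJ)/def2-SVP in the gas phase.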